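`C/[N:5]=[C:7](/C)[CH:6](C)[CH:3](O)[NH2:9]`

In the reactant, N5 carries a methyl group and is double-bonded to C7, which carries a second methyl group. C6, next to C7, bears a third methyl group and a hydrogen. C3, joined to C6, bears a hydroxyl group, a hydrogen and the amino nitrogen N9, and H9 is one of the two hydrogens on N9. The step as drawn is `C/[N:5]=[C:7](/C)[CH:6](C)[CH:3](O)[NH2:9]>>[H]/[N:9]=[CH:3]\O.C[NH:5]/[C:7](C)=[CH:6]\C`.

Read from the two sides of this equation, H9 passes from N9 to N5: N5-H9 forms and N9-H9 breaks. C3-C6 breaks as well, and the molecule comes apart into two fragments. C3-N9 rises to a double bond, C6-C7 rises to a double bond, and C7-N5 drops to a single bond. At the transition state the reacting atoms N5, C7, C6, C3, N9 and H9 form a ring of six atoms.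

From these structures one would expect all these changes to run through a single cyclic transition state, with no intermediate. The forecaster reasoned that the cost would lie in breaking a carbon-carbon single bond. It argued that trading one nitrogen-hydrogen bond for another would repay none of that cost. The forecaster expected the hydrogen-accepting N5 and the hydroxyl group on C3 to lower the barrier. The forecaster judged that the step would be somewhat uphill. It reasoned that an uphill step should place the transition state past the midpoint, and it concluded that the transition state would be late. The forecaster thought that the amine hydrogen would loosen from N9 before N5 would pick it up.

For the numbers that come next, unless something else is named, an energy here is an electronic energy at B3LYP-D3(BJ)/def2-SVP in the gas phase, and a barrier is counted from the minimum at the reactant end of the path. Charges are IAO charges and bond orders are Wiberg bond orders in the IAO basis.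

The atoms to look at on the climb are C3 and C6, with H9 between N5 and N9. 25% into the stretch of the path in which the bonds change, the electronic energy at B3LYP-D3(BJ)/def2-SVP in the gas phase stands at 30.8 kcal/mol above the minimum at the reactant end of the path; N5-H9 is 1.90 Å long (bond order 0.05), N9-H9 is 1.02 Å long (0.86), C3-C6 is 1.96 Å long (0.70).

Where does the transition state lie? The transition state comes at 67% of the stretch of the path in which the bonds change. The blind forecast that the transition state would be late does not hold: judged by how far the bond changes have come, the transition state is central.

How high is the saddle point? The calculation gives a barrier of 44.5 kcal/mol in electronic energy above the minimum at the reactant end of the path at B3LYP-D3(BJ)/def2-SVP in the gas phase. Beside it stands a barrier of 52.8 kcal/mol in electronic energy above the minimum at the reactant end of the path at ωB97M-V/def2-TZVP//B3LYP-D3(BJ)/def2-SVP in the gas phase. The blind forecast of 35.0 kcal/mol for the barrier in electronic energy above the minimum at the reactant end of the path at B3LYP-D3(BJ)/def2-SVP in the gas phase lies 9.5 kcal/mol under the calculated value.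

Do the bonds change together or one after the other? Along the path N5-H9 lags behind C3-C6. For the overall course, the blind forecast that the path would run in one stage holds: along the path the bonds change in one stage. As for H9 between its two nitrogens, the forecast that N9-H9 would change before N5-H9 along the path stays open: the calculation does not settle it.

Beyond the saddle point, the bond to look at is N5-H9. 99% into the stretch of the path in which the bonds change, the electronic energy at B3LYP-D3(BJ)/def2-SVP in the gas phase stands at 21.0 kcal/mol above the minimum at the reactant end of the path; N5-H9 is 1.03 Å long (bond order 0.84), N9-H9 is 1.94 Å long (0.06), C3-C6 is 2.67 Å long (0.04). The point at 99% of that stretch is not the path's end: its energy stands 10.4 kcal/mol above the minimum at the product end of the path. The step carries a 10.6 kcal/mol reaction energy in electronic energy between the minima at the two ends of the path at B3LYP-D3(BJ)/def2-SVP in the gas phase.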